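`Fc1ccc([C:2]#[N+:9][O-:8])cc1.C[C:7](F)=[CH2:3]`

Look at the ring before anything else. At the transition state the reacting atoms form a ring of five: C2, N9 and O8 from one molecule, C7 and C3 from the other. You can trace it with a finger: C2 to N9, N9 to O8, O8 across to C7, C7 to C3, and C3 across to C2.

Who brings what? The three-atom piece comes from `Fc1ccc([C:2]#[N+:9][O-:8])cc1`. Here C2 carries the fluorophenyl ring and is drawn with a triple bond to N9; N9 bears a formal positive charge, O8 a formal negative one. The two-atom piece comes from `C[C:7](F)=[CH2:3]`. Its C7 carries a methyl group and a fluorine atom, and C3 is the methylene end of the double bond.

Now the product, `C[C@:7]1(F)[O:8][N:9]=[C:2](c2ccc(F)cc2)[CH2:3]1`. Two bonds form: C2-C3 is a new bond, and O8-C7 is a new bond. Inside the partners, C2-N9 drops to a double bond and C3-C7 drops to a single bond. The formal charges on N9 and O8 are gone, and C7 has become a ring carbon with four different neighbours.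

So what is open? Three things. How high is the climb? Where on the path does the top lie? And do the two new bonds change together or one after the other?

You need two conventions before you read any number. One is for the bonds: by bond order is meant the Wiberg bond order in the IAO basis. The other is for the energies: what follows is electronic energy at B3LYP-D3(BJ)/def2-SVP in the gas phase wherever nothing else is named, with each barrier counted from the complex of the two partners.

Let us walk the path from the reactant end. Stop at a point on the climb and look across the two gaps of the ring, from C2 to C3 and from O8 to C7. 24% into the stretch of the path in which the bonds change, the electronic energy at B3LYP-D3(BJ)/def2-SVP in the gas phase stands at 17.3 kcal/mol above the complex of the two partners; C2-C3 is 2.27 Å long (bond order 0.24), O8-C7 is 2.43 Å long (0.14).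

How high does the climb go? For the top the calculation gives a barrier in electronic energy above the complex of the two partners at B3LYP-D3(BJ)/def2-SVP in the gas phase that comes to 17.4 kcal/mol. A second energy on the same geometry shows a barrier in electronic energy above the complex of the two partners at ωB97M-V/def2-TZVP//B3LYP-D3(BJ)/def2-SVP in the gas phase that comes to 19.6 kcal/mol.

And where is that top? On the scale we are using, the transition state lies at 28% of the stretch of the path in which the bonds change.

Keep your eye on the same two gaps and go on toward the product end. What do the two contacts look like there, and where does the energy stand? 96% into the stretch of the path in which the bonds change, the electronic energy at B3LYP-D3(BJ)/def2-SVP in the gas phase stands at 33.5 kcal/mol below the complex of the two partners; C2-C3 is 1.55 Å long (bond order 0.98), O8-C7 is 1.59 Å long (0.83).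

That leaves the question of sequence. You have two new bonds in one ring, one between carbons and one from oxygen to carbon. Which of them changes first? As the computed bond orders tell it, along the path C2-C3 changes before O8-C7.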